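Which bonds change in the step `Fc1ccc([C@@H:9]([CH:4]=[CH2:1])[O:2][C:6]#[N:8])cc1>>Fc1ccc(/[CH:9]=[CH:4]\[CH2:1][N:8]=[C:6]=[O:2])cc1`, and how high is its barrier?

C9 bears one hydrogen, the para-fluorophenyl ring, the vinyl group C4-C1 and the oxygen O2, and with these four different substituents it is a stereocentre. O2 carries the cyano group, with C6 triple-bonded to N8, and the reactant is a cyanate. Read along the chain, the atoms run C1, C4, C9, O2, C6, N8, with a double bond at one end, a triple bond at the other and the single bond O2-C9 in the middle.

The product shows where each end goes. In the product, N8 stands on the methylene carbon C1 and C9 bears no oxygen. N8-C1 forms and O2-C9 breaks. C6 keeps both of its neighbours and is double-bonded to each of them, an isocyanate group: C6-O2 rises to a double bond, and N8-C6 goes from triple to double. C9-C4 rises to a double bond and C4-C1 drops to a single bond. This new double bond is drawn cis, with the aryl ring on C9 and the methylene carbon C1 on C4 on the same side, and C9 is a stereocentre no longer. No hydrogen moves, and none of the bonds of the aryl ring changes. At the saddle point the reacting atoms form a ring of six atoms, N8, C6, O2, C9, C4 and C1, in which N8-C1 is forming and O2-C9 is breaking.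

Each number in a solvent rests on single points at the gas-phase geometries, in electronic energy at B3LYP-D3(BJ)/def2-SVP, and is set against the gas phase; the barrier is counted from the minimum at the reactant end of the path; up to 0.5 kcal/mol counts as about the same. The calculation gives this step a barrier of 10.1 kcal/mol in the gas phase. For acetonitrile, the conductor-like model lowers the barrier by 2.6 kcal/mol; SMD lowers it by 3.0 kcal/mol. For toluene, the conductor-like model lowers the barrier by 1.3 kcal/mol; SMD lowers it by 1.7 kcal/mol. Acetonitrile leaves the barrier 1.3 kcal/mol below where toluene leaves it, both in the conductor-like model. The charges are IAO charges. The labelled atoms are C1, C4, C9, O2, C6 and N8, and at them N8-C1 forms, O2-C9 breaks, C6-O2 and C9-C4 rise to double bonds, C4-C1 drops to a single bond, and N8-C6 goes from triple to double. The labelled atoms bear 0.14 e more charge, whatever its sign, at the transition state than at the reactant end of the path. Take 100 steps computed alike whose labelled atoms bear over 0.10 e more charge, signs aside, at the transition state: acetonitrile in the conductor-like model lowers the barrier in 64 of them, leaves it about the same in 20 and raises it in 16; this step is among the 64 with the lower barrier; in SMD acetonitrile lowers this step's barrier.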